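`C[N+:6](C)([O-:5])[CH2:1]/[CH:9]=[CH:7]/c1ccncc1>>C[N:6](C)[O:5][C@H:7](c1ccncc1)[CH:9]=[CH2:1]`

`C[N+:6](C)([O-:5])[CH2:1]/[CH:9]=[CH:7]/C1CC1>>C[N:6](C)[O:5][C@@H:7](C1CC1)[CH:9]=[CH2:1]`

The two reactions shown share their class: either one, taken from left to right as drawn, is a [2,3]-Meisenheimer rearrangement of an allylic amine oxide.

In both the 4-pyridyl member and the cyclopropyl member, the same five labelled atoms take part: N6, O5, C1, C9 and C7. On the left-hand side of each stands an amine oxide. N6 bears a formal positive charge and two methyl groups, O5 on N6 bears a formal negative charge, and N6 also holds C1, the methylene end of an allyl chain in which C9 and C7 are joined by a double bond. On the right-hand side of each stands an uncharged molecule in which N6 is bonded to O5, O5 to C7, and C7 to a vinyl group made of C9 and C1. The bond C7-O5 is new on the right-hand side. The bond C1-N6 is gone. C7-C9 drops to a single bond and C9-C1 rises to a double bond. The one group changed from member to member is the group on C7: a 4-pyridyl ring in the 4-pyridyl member, a cyclopropyl ring in the cyclopropyl member. On the left-hand side it sits on C7, the alkene carbon bonded to C9. On the right-hand side it sits on that same atom, now also bonded to O5. On both sides, then, the group stands directly on an atom whose bonds change.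

At neither level is a structure relaxed again: reactants and products stand as optimised at B3LYP-D3(BJ)/def2-SVP; lower means further towards the negative; at 1.0 kcal/mol or less apart, two reaction energies are too close to call; right-hand side less left-hand side, taken between the reactant and the product, each at its lowest located minimum: that is either member's reaction energy; what is compared throughout is the electronic reaction energy in the gas phase.

The 4-pyridyl member has a reaction energy of -14.0 kcal/mol at B3LYP/def2-SVP, the cyclopropyl member one of -15.5 kcal/mol; the difference comes to 1.5 kcal/mol, and the lower value belongs to the cyclopropyl member.

At B3LYP-D3(BJ)/def2-SVP the reaction energy of the 4-pyridyl member is -12.8 kcal/mol and that of the cyclopropyl member -14.2 kcal/mol; the cyclopropyl member's reaction energy is the lower of the two, by 1.4 kcal/mol.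

The cyclopropyl member's reaction energy less the 4-pyridyl member's equals the energy of an exchange on paper, in which the cyclopropyl member's reaction runs forwards and the 4-pyridyl member's backwards.

The step from B3LYP/def2-SVP to B3LYP-D3(BJ)/def2-SVP changes the reaction energy of the 4-pyridyl member by +1.2 kcal/mol and that of the cyclopropyl member by +1.3 kcal/mol; the difference between the two changes by 0.1 kcal/mol, from -1.5 kcal/mol to -1.4 kcal/mol.

The count for this class covers 128 pairs built from 81 reactions: one reaction energy shifts by 2.2 kcal/mol and a pair's difference by 0.6 kcal/mol (median sizes); in eight pairs out of ten the difference changes by 1.2 kcal/mol at most; of 86 pairs with a lower member at B3LYP/def2-SVP, that member is still the lower at B3LYP-D3(BJ)/def2-SVP in 72, the other one in none, and the call is too close in 14; the pairs counted for the class include this pair.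

If a pair is a new one of this class, carry the difference at B3LYP/def2-SVP over unchanged; eight times out of ten the difference at B3LYP-D3(BJ)/def2-SVP lies within 1.2 kcal/mol of that; of the 86 ranked pairs the ranking survives in 72; a difference changes by 0.6 kcal/mol in the median, a reaction energy on its own shifts by 2.2 kcal/mol: at least twice as much; whether either level is right in itself, these counts do not say.

Carried over unchanged, this pair's difference would be off by 0.1 kcal/mol, within the 1.2 kcal/mol allowed; at B3LYP/def2-SVP as at B3LYP-D3(BJ)/def2-SVP, the lower reaction energy belongs to the cyclopropyl member.

How often such an estimate holds was counted on some computed cases of the class; for further cases it may hold less often.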